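`Fc1cc(F)cc([C:7]2=[CH:3][C@@H:11]3[CH:8]=[CH:9][C@H:6]2[CH2:4][CH2:2]3)c1`

A difluorophenyl group sits on C7 of the bicyclic reactant in the step `Fc1cc(F)cc([C:7]2=[CH:3][C@@H:11]3[CH:8]=[CH:9][C@H:6]2[CH2:4][CH2:2]3)c1>>Fc1cc(F)cc(-[c:7]2[cH:3][cH:11][cH:8][cH:9][cH:6]2)c1.[CH2:4]=[CH2:2]`. C7 carries a double bond to C3 and a single bond to the bridgehead C6. The other bridgehead, C11, is joined to C3, and a further double bond, C8 to C9, links the two bridgeheads. The methylene carbons C2 and C4 form the saturated bridge, with C2 joined to C11 and C4 joined to C6.

What has to change? C11-C2 and C6-C4 break, C4-C2 rises to a double bond, and ethylene leaves. The remaining ring carbons end up in a benzene ring that carries the difluorophenyl group at C7.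

The step drawn here, read from left to right, is a retro-Diels-Alder loss of an alkene from a bicyclooctadiene to an arene.

How high should the climb be, and where should it end? The forecaster reasoned that two strong single bonds would have to stretch while the new ring was only partly developed. It judged that the new ring taking shape would also ease the climb. The difluorophenyl group was expected to ease both the barrier and the reaction energy slightly. The forecaster reasoned that the new ring and the ethylene double bond would more than repay the two broken single bonds.

So what does the calculation say about the climb? Unless something else is named, an energy here is an electronic energy at ωB97M-V/def2-TZVP on geometries from B3LYP-D3(BJ)/def2-SVP in the gas phase, and a barrier is counted from the reactant at its lowest located minimum. The saddle point stands at a barrier in electronic energy above the reactant at its lowest located minimum at ωB97M-V/def2-TZVP//B3LYP-D3(BJ)/def2-SVP in the gas phase that comes to 35.5 kcal/mol. The blind forecast of 34.0 kcal/mol for the barrier in electronic energy above the reactant at its lowest located minimum at ωB97M-V/def2-TZVP//B3LYP-D3(BJ)/def2-SVP in the gas phase was 1.5 kcal/mol too low, which counts as a hit.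

Does that figure depend on the kind of energy? Zero-point energy comes in next, with a barrier in electronic energy with zero-point energy above the reactant at its lowest located minimum at ωB97M-V/def2-TZVP//B3LYP-D3(BJ)/def2-SVP in the gas phase that comes to 32.8 kcal/mol. Enthalpy brings a barrier in enthalpy above the reactant at its lowest located minimum at ωB97M-V/def2-TZVP//B3LYP-D3(BJ)/def2-SVP in the gas phase that comes to 33.1 kcal/mol.

The free energy of activation is the gap in Gibbs energy between the saddle point and the reactant, the quantity that governs the rate of a step. The harmonic treatment gives a barrier in free energy (harmonic, 1 atm) above the reactant at its lowest located minimum at ωB97M-V/def2-TZVP//B3LYP-D3(BJ)/def2-SVP in the gas phase that comes to 32.6 kcal/mol. The treatment of low modes brings a barrier in free energy (low modes after Grimme, 1 atm) above the reactant at its lowest located minimum at ωB97M-V/def2-TZVP//B3LYP-D3(BJ)/def2-SVP in the gas phase that comes to 32.5 kcal/mol. A change of standard state gives a barrier in free energy (harmonic, 1 M) above the reactant at its lowest located minimum at ωB97M-V/def2-TZVP//B3LYP-D3(BJ)/def2-SVP in the gas phase that comes to 32.6 kcal/mol. With both choices made, the calculation arrives at a barrier in free energy (low modes after Grimme, 1 M) above the reactant at its lowest located minimum at ωB97M-V/def2-TZVP//B3LYP-D3(BJ)/def2-SVP in the gas phase that comes to 32.5 kcal/mol.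

Where does the step lead? The path ends with a reaction energy of -0.8 kcal/mol in electronic energy between the minima at the two ends of the path at ωB97M-V/def2-TZVP//B3LYP-D3(BJ)/def2-SVP in the gas phase. The geometry method gives a reaction energy of -4.8 kcal/mol in electronic energy between the minima at the two ends of the path at B3LYP-D3(BJ)/def2-SVP in the gas phase. The separated products give a reaction energy of 1.7 kcal/mol in electronic energy between the separate, relaxed molecules of the two sides at ωB97M-V/def2-TZVP//B3LYP-D3(BJ)/def2-SVP in the gas phase. As to the balance of the whole step, the blind forecast of -10.0 kcal/mol for the reaction energy in electronic energy between the separate, relaxed molecules of the two sides at ωB97M-V/def2-TZVP//B3LYP-D3(BJ)/def2-SVP in the gas phase was 11.7 kcal/mol too low.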